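`CC/[C:5]([CH:8]=[CH2:3])=[CH:6]/[CH:1]=[C:7]=O`

Read as drawn, the reacting chain of this step carries one substituent, an ethyl group on C5: `CC/[C:5]([CH:8]=[CH2:3])=[CH:6]/[CH:1]=[C:7]=O>>CC[C:5]1=[CH:8][CH2:3][C:7](=O)[CH:1]=[CH:6]1`. The step drawn here, read from left to right, is a six-electron ring closure of a dienylketene to a cyclohexa-2,4-dienone.

The reactant `[CH2:3]=[CH:8]/[C:5](=[CH:6]\[CH:1]=[C:7]=O)CC` is an open chain of six carbon atoms, in the order C3, C8, C5, C6, C1, C7, with an oxygen atom on C7. C3 is a methylene end, joined by a double bond to C8. C8 holds one hydrogen and is joined by a single bond to C5. C5 holds no hydrogen: its three neighbours are C8, C6 and the methylene carbon of the ethyl group. The ethyl group therefore stands next to C8 and next to C6. C6 and C1 hold one hydrogen each and are joined by a single bond. At the far end, C1 is joined by a double bond to C7, and C7 by a double bond to the oxygen, which makes up the ketene unit. C7 holds no hydrogen. The double bond C6-C5 is drawn with a fixed geometry: C1 stands on the side of C8, and the ethyl group on the opposite side. The two ends of the chain, C3 and C7, bear no carbon substituent.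

The product `CC[C:5]1=[CH:8][CH2:3][C:7](=O)[CH:1]=[CH:6]1` has a ring of six carbon atoms, with a carbonyl group at C7 and a methylene group at C3, between C7 and C8. The ethyl group stays on C5.

Between these two structures, C7-C3 forms, and this new bond joins the two ends of the chain. It is the one bond that forms, and none is drawn as breaking. In the same step, three bonds of the chain drop to single bonds: C8-C3, C6-C5 and C7-C1. Two others rise to double bonds: C1-C6 and C5-C8. The carbon-oxygen bond at C7 is drawn as a double bond on both sides, and the ethyl group is drawn the same on both sides.

At B3LYP-D3(BJ)/def2-SVP in the gas phase: electronic energies, counted from the minimum at the reactant end of the path; a bond's progress is the share made of its change in Wiberg bond order between the path's two ends. The barrier comes to 7.0 kcal/mol, the reaction energy to -29.9 kcal/mol. At the saddle point C7-C3 measures 2.20 Å (bond order 0.29). The 94 steps of its class, computed alike, have a median of 28% for how far the forming bond has come at the saddle point, and eight of ten lie between 25% and 29%; here it is 28%: this step lies at that median. These steps split at their median reaction energy, -28.2 kcal/mol: the more downhill half has its saddle points at a median of 27%, the other half at 28%: within a point of each other: in this class the two halves do not part; this step is of the more downhill half. Three classes, computed alike and ordered by their median reaction energies, each with that median and, behind it, the median of how far the bonds have come at its saddle points: 65 steps of the kind a loss of carbon dioxide from a dioxazolone to an isocyanate (the Lossen type): -46.0 kcal/mol, 45%; this step's own class, 94 steps: -28.2 kcal/mol, 28%; 74 steps of the kind a loss of dinitrogen from a 2,5-disubstituted tetrazole to a nitrile imine: +20.4 kcal/mol, 68%. In this step's class the bonds have come within 3 points of the class's median in eight of ten or more of the steps: so much to allow for on a next step of the class.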